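A: Start from the drawing, `C[C:6]1([C-:5]=[NH2+:7])ON=[C:4]1N`. C6 is a ring carbon of a four-membered ring. It carries a methyl group, the ring oxygen, C4 and the exocyclic C5. C5 bears the formal negative charge and is drawn doubly bonded to N7, which bears the positive one. C4 is doubly bonded to the ring nitrogen and holds an amino group.

B: And the product?

A: `C[c:6]1on[c:4](N)[c:5]1[NH2:7]`, a five-membered ring. C5 now stands between C4 and C6, and N7 is an ordinary amino group on C5.

B: So which bonds must change?

A: C4-C5 forms and C4-C6 breaks. C4 moves from C6 to its neighbour C5, so the ring takes in one atom. At the saddle point the reacting atoms C4, C5 and C6 form a ring of three atoms.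

B: Where were the geometries found?

A: The saddle point and the minima on both sides were optimised at B3LYP-D3(BJ)/def2-SVP. Every other level is a single point on those geometries.

B: Then the open questions. How high is the barrier at the geometries' own level? How much does the number move when the functional or the basis set changes? What does the dispersion term do?

A: The convention comes before any number: what follows is electronic energy at B3LYP-D3(BJ)/def2-SVP in the gas phase wherever nothing else is named, with each barrier counted from the minimum at the reactant end of the path.

B: Go on with the barrier, level by level.

A: At the geometries' own level the calculation gives a barrier of 18.5 kcal/mol in electronic energy above the minimum at the reactant end of the path at B3LYP-D3(BJ)/def2-SVP in the gas phase. With the dispersion term left out it gives a barrier of 18.0 kcal/mol in electronic energy above the minimum at the reactant end of the path at B3LYP/def2-SVP//B3LYP-D3(BJ)/def2-SVP in the gas phase.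

B: And the other two functionals?

A: One of them yields a barrier of 17.9 kcal/mol in electronic energy above the minimum at the reactant end of the path at M06-2X/def2-TZVP//B3LYP-D3(BJ)/def2-SVP in the gas phase. The other yields a barrier of 19.7 kcal/mol in electronic energy above the minimum at the reactant end of the path at ωB97M-V/def2-TZVP//B3LYP-D3(BJ)/def2-SVP in the gas phase.

B: What about the energy between the two minima?

A: For the geometries' own level the calculation gives a reaction energy of -77.3 kcal/mol in electronic energy between the minima at the two ends of the path at B3LYP-D3(BJ)/def2-SVP in the gas phase. Then come a reaction energy of -77.8 kcal/mol in electronic energy between the minima at the two ends of the path at B3LYP/def2-SVP//B3LYP-D3(BJ)/def2-SVP in the gas phase, a reaction energy of -76.3 kcal/mol in electronic energy between the minima at the two ends of the path at M06-2X/def2-TZVP//B3LYP-D3(BJ)/def2-SVP in the gas phase and a reaction energy of -73.4 kcal/mol in electronic energy between the minima at the two ends of the path at ωB97M-V/def2-TZVP//B3LYP-D3(BJ)/def2-SVP in the gas phase.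

B: Now the shifts of the barrier, in the same order of levels.

A: As for dispersion, at B3LYP-D3(BJ)/def2-SVP, in electronic energy, the D3(BJ) dispersion term moves the barrier, counted from the minimum at the reactant end of the path, by 0.5 kcal/mol, which counts as about the same.

B: And the next level?

A: By the calculation, going from B3LYP-D3(BJ)/def2-SVP to M06-2X/def2-TZVP//B3LYP-D3(BJ)/def2-SVP, in electronic energy in the gas phase, moves the barrier, counted from the minimum at the reactant end of the path, by 0.6 kcal/mol, which counts as about the same.

B: That leaves one.

A: By the calculation, going from B3LYP-D3(BJ)/def2-SVP to ωB97M-V/def2-TZVP//B3LYP-D3(BJ)/def2-SVP, in electronic energy in the gas phase, raises the barrier, counted from the minimum at the reactant end of the path, by 1.3 kcal/mol.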